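Take the two partners in front of you and read them with me. One partner is `CCOC(=O)[C:7]#[N+:6][S-:9]`. Its carbon C7 carries an ethyl ester group, attached through the carbonyl carbon of that group, and C7 is triple-bonded to N6. N6 bears the positive formal charge, and S9, on the far side of N6, bears the negative one. So C7 and S9 are the two ends of a chain of three atoms. The other partner, `[O:5]=[C:1]1CCCC1`, is a ketone built on a five-membered carbon ring. Its carbonyl carbon is C1, with a ring methylene group on each side, and O5 is double-bonded to it. Here is the step as drawn: `CCOC(=O)[C:7]#[N+:6][S-:9].C1CC[C:1](=[O:5])C1>>CCOC(=O)[C:7]1=[N:6][S:9][C:1]2(CCCC2)[O:5]1`.

The step drawn here, read from left to right, is a 1,3-dipolar cycloaddition of a nitrile sulfide to a carbonyl group.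

Now count what has to change. Two bonds form, C7-O5 and S9-C1, and each joins an end of the nitrile sulfide to the carbonyl group. O5-C1 drops to a single bond. C7-N6 is drawn triple on the left and double on the right. On the right, the formal charges on N6 and S9 are gone. Walk around the new ring and you meet C7, N6, S9, C1 and O5. The ethyl ester group stays on C7, so it ends up on the new ring, between N6 and O5 as you read around it. The two ring methylene groups stay on C1, so C1 ends up bonded to O5, S9 and those two carbons. The product as drawn, `CCOC(=O)C1=NSC2(CCCC2)O1`, holds a new five-membered ring that shares one atom with the old carbon ring.

Two conventions for your notes. Unless something else is named, barriers are counted from the complex of the two partners and given in electronic energy, in the gas phase, at B3LYP-D3(BJ)/def2-SVP. By bond order is meant the Wiberg bond order in the IAO basis.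

Now follow the path from the reactant end. Where does the transition state lie? The transition state lies at 39% of the stretch of the path in which the bonds change. Put your eye on C7 and O5, and on S9 and C1: 39% into the stretch of the path in which the bonds change, the electronic energy at B3LYP-D3(BJ)/def2-SVP in the gas phase stands at 16.4 kcal/mol above the complex of the two partners; C7-O5 is 1.84 Å long (bond order 0.39), S9-C1 is 2.80 Å long (0.25).

How high is that climb? The calculation gives a barrier of 16.4 kcal/mol at B3LYP-D3(BJ)/def2-SVP in the gas phase, in electronic energy, above the complex of the two partners. A second level beside it gives a barrier of 17.1 kcal/mol at ωB97M-V/def2-TZVP//B3LYP-D3(BJ)/def2-SVP in the gas phase, in electronic energy, above the complex of the two partners.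

Is this transition state early or late? Judged by how far the bond changes have come at the transition state, 32% on average (under 40% early, over 60% late), the transition state is early; the per cent of the stretch says where it lies on the way, which is another measure. Along the path the bonds change in one stage.

Now go on along the path and look at the same atoms C7, O5, S9 and C1 again: 76% into the stretch of the path in which the bonds change, the electronic energy at B3LYP-D3(BJ)/def2-SVP in the gas phase stands at 0.2 kcal/mol below the complex of the two partners; C7-O5 is 1.42 Å long (bond order 0.93), S9-C1 is 2.40 Å long (0.66). At 76% of that stretch the path is not yet at its end: the energy there lies 18.4 kcal/mol above the minimum at the product end of the path. The step carries a -18.6 kcal/mol reaction energy at B3LYP-D3(BJ)/def2-SVP in the gas phase, in electronic energy, between the minima at the two ends of the path. This step's reaction energy is better taken from ωB97M-V/def2-TZVP, which on the same geometries gives -29.4 kcal/mol.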